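Which bonds are made and broken in `C/[N+:4]([CH2-:9])=[CH:2]\[C:6](C)=O.C[C:1]#[C:3]CC#N>>C[N:4]1[CH2:9][C:1](C)=[C:3](CC#N)[C@@H:2]1[C:6](C)=O`, and what margin do I keep on a further step like it?

Two bonds have to be made, C2-C3 and C9-C1, and the drawing breaks none outright. As drawn, from left to right, this step is a 1,3-dipolar cycloaddition of an azomethine ylide to an alkyne.

Two molecules stand on the left. The ylide `[CH2-:9]/[N+:4](C)=[CH:2]/[C:6](C)=O` has a formal positive charge on N4, which also bears a methyl group, and a formal negative charge on C9, a methylene end. A double bond joins N4 to C2, and C2 carries one hydrogen and an acetyl group, attached through C6. The alkyne `C[C:1]#[C:3]CC#N` has its triple bond between C1 and C3, with a methyl group on C1 and a cyanomethyl group on C3.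

One molecule stands on the right, `C[C:6](=O)[C@H:2]1[C:3](CC#N)=[C:1](C)[CH2:9][N:4]1C`, with a five-membered ring made up of N4, C9, C1, C3 and C2. In that ring C3-C1 is a double bond. The carbon-nitrogen double bond of the ylide is gone: N4 has single bonds to C9, to C2 and to its methyl group, and neither N4 nor C9 bears a formal charge. C2 is a stereocentre, drawn as one configuration.

One set of geometries, optimised at B3LYP-D3(BJ)/def2-SVP, serves both levels; electronic energies in the gas phase are used throughout; by reaction energy is meant the difference between the separate, relaxed molecules of the two sides. At M06-2X/def2-TZVP this step's reaction energy is -70.2 kcal/mol; at ωB97M-V/def2-TZVP it is -76.8 kcal/mol: the reaction energy shifts by -6.6 kcal/mol. Among the 482 steps counted for this class, the median shift is -5.5 kcal/mol and eight of ten fall between -6.7 kcal/mol and -4.3 kcal/mol; this step is among those counted and lies inside that span. For a further step of this class, its reaction energy at M06-2X/def2-TZVP less 5.5 kcal/mol stands for the one at ωB97M-V/def2-TZVP, allowing 1.2 kcal/mol, that span's farthest reach from its median; what the margin covers is the shift's spread among the counted steps, not the error of either level. This step by the rule: -70.2 kcal/mol less 5.5 kcal/mol comes to -75.7 kcal/mol; the calculation at ωB97M-V/def2-TZVP has -76.8 kcal/mol; 1.1 kcal/mol apart, inside the margin.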